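Good morning, everyone, and look at the board: `[CH2:9]=[S+:2][O-:3].C[C:6](C)=[CH:7]C(=O)C(F)(F)F>>C[C:6]1(C)[O:3][S:2][CH2:9][C@H:7]1C(=O)C(F)(F)F`. What sits on the reacting atoms? Take the small molecule on the left. C9 is a methylene end, with two hydrogens, and it is doubly bonded to S2. S2 carries a formal plus charge, and O3, attached to S2, carries a formal minus charge. Now the second molecule. C6 bears two methyl groups and no hydrogen, and it is doubly bonded to C7. C7 bears one hydrogen and a carbonyl group, and the carbonyl carbon in turn bears a trifluoromethyl group. So one end of that double bond has the two methyl groups and the other has the trifluoroacetyl group.

What do the labels on the right tell you? Read the product ring round: C6, O3, S2, C9, C7, and back to C6. That is a ring of five atoms, neutral as drawn. The two methyl groups stay on C6, now joined to O3. The trifluoroacetyl group stays on C7, now joined to C9 and drawn as a stereocentre. Which bonds must form? C9-C7 forms and O3-C6 forms. Which drawn double bonds go? C9-S2 drops to a single bond, and C7-C6 drops to a single bond. Notice the pairing: the oxygen end of the small molecule goes to the carbon with the two methyl groups, and the methylene end goes to the carbon with the trifluoroacetyl group.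

And what lies between the two ends of the step? The calculation has the reacting atoms in a ring of five atoms at the saddle point, exo, with the trifluoroacetyl carbonyl group s-cis to the reacting C7-C6 double bond.

Each number in a solvent rests on single points at the gas-phase geometries, in electronic energy at B3LYP-D3(BJ)/def2-SVP, and is set against the gas phase; the barrier is counted from the complex of the two partners; up to 0.5 kcal/mol counts as about the same. This saddle point is the one that joins C9 to C7 and O3 to C6. For this step the calculation gives a barrier of 15.4 kcal/mol in the gas phase. Acetonitrile lowers the barrier by 0.3 kcal/mol in the conductor-like model and lowers it by 0.8 kcal/mol in SMD: the first counts as about the same as in the gas phase. Toluene lowers the barrier by 0.1 kcal/mol in the conductor-like model and lowers it by 0.4 kcal/mol in SMD: both count as about the same as in the gas phase. In the conductor-like model the barrier comes out about the same in acetonitrile and in toluene: 0.2 kcal/mol apart. The charges are IAO charges. The labelled atoms are C9 and S2 of the carbon-sulfur double bond, O3 on sulfur, and C6 and C7 of the carbon-carbon double bond; at them C9-C7 and O3-C6 form, C9-S2 and C7-C6 drop to a single bond, and S2-O3 is drawn single on both sides. The labelled atoms bear 0.43 e less charge, whatever its sign, at the transition state than at the reactant end of the path. Take 100 steps computed alike whose labelled atoms bear over 0.10 e less charge, signs aside, at the transition state: acetonitrile in the conductor-like model lowers the barrier in 30 of them, leaves it about the same in 35 and raises it in 35; this step is among the 35 with about the same barrier; in SMD acetonitrile lowers this step's barrier. The def2-SVP basis is too small for the bonds of oxidised sulfur. B3LYP-D3(BJ)/def2-SVP puts this step's gas-phase barrier too low: on the same geometries ωB97M-V/def2-TZVP gives 22.7 kcal/mol.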